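Look at the reaction as drawn, and start with what sits on the reacting atoms: `CS[C:4](=[S:8])[O:7][CH2:9][C@H:5](C)C(C)=O>>CS[C:4]([SH:8])=[O:7].CC(=O)[C:5](C)=[CH2:9]`. As drawn, from left to right, this step is a Chugaev elimination. What do you see in the reactant `CS[C:4](=[S:8])[O:7][CH2:9][C@H:5](C)C(C)=O`? At one end stands C4, a carbon with three partners: a methylsulfanyl group, the sulfur S8 joined by a double bond, and the oxygen O7 joined by a single bond. O7 is bonded to C9, a methylene carbon, and C9 is bonded to C5. And what does C5 bear? Four different groups: the hydrogen H5, a methyl group, an acetyl group and C9. So C5 is a stereocentre as drawn, and the ketone carbonyl of the acetyl group stands directly on the carbon that carries H5.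

Which bonds change? Read along the reactant from S8 to H5: S8, C4, O7, C9, C5, H5. The H5-C5 bond breaks and the H5-S8 bond forms, which carries the hydrogen from carbon to sulfur. The C9-O7 bond breaks too, and that parts the molecule in two. C5-C9 rises to a double bond, O7-C4 rises to a double bond, and C4-S8 drops to a single bond. At the saddle point these six reacting atoms form a ring of six atoms. What comes out? On one side stands `CS[C:4](=[O:7])[SH:8]`, in which C4 now bears a carbonyl oxygen and a thiol sulfur. On the other stands `[CH2:9]=[C:5](C)C(C)=O`, an enone with a new double bond from C5 to its methylene end.

On geometries from B3LYP-D3(BJ)/def2-SVP throughout: electronic energies in the gas phase, with barriers from the reactant at its lowest located minimum. From B3LYP/def2-SVP to B3LYP-D3(BJ)/def2-SVP this step's barrier goes from 35.0 kcal/mol to 35.3 kcal/mol: by +0.3 kcal/mol. The 94 steps of its class computed alike show -0.5 kcal/mol in the median for that change, eight of ten between -1.6 kcal/mol and +0.8 kcal/mol: this step lies inside that span. A small median move, -0.5 kcal/mol: what counts on a next step of this class computed alike is the allowance, 1.3 kcal/mol around the barrier at B3LYP/def2-SVP with the median added: it held in eight of ten or more of these steps. On this step itself 35.0 kcal/mol with the median added gives 34.5 kcal/mol, 0.8 kcal/mol from the 35.3 kcal/mol at B3LYP-D3(BJ)/def2-SVP: within that allowance; with nothing added the two barriers lie 0.3 kcal/mol apart; this step is itself among the 94 steps counted.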